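`CCCOc1c(C)c2c(c(c1)C)CC[C@H:2](C2)[C@@H:7]([C:4]([NH:8][c:6]1[n:1]c(cs1)C)=[O:3])C`

Look first at what sits on each end of the amide bond C4-N8. C4 carries O3 and C7. C7 bears a methyl group and joins C2, a carbon of the saturated six-membered ring of a tetrahydronaphthalene, whose aromatic ring holds a propoxy group and two further methyl groups. N8 carries H8 and C6, and C6 belongs to a five-membered thiazole ring, with N1 and the sulfur atom on either side of it and a methyl group on the ring carbon beside N1.

`CCCOc1c(C)c2c(c(c1)C)CC[C@H:2](C2)[C@@H:7]([C:4]([NH:8][c:6]1[n:1]c(cs1)C)=[O:3])C`

What happens here is a turn around the carbon-nitrogen bond in an N-aryl amide.

The drawing leaves several things open. Which group stands beside O3 at each end of the motion? Where do the two groups on N8 point halfway through? How far does C4-N8 stretch, and what happens to the geometry at N8? Do the neighbours on the C7 side and the thiazole side stay put? What does the whole motion cost?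

A neural network potential named OrbMol v2 yielded both energies and geometries.

Before the turn C6 stands on the side of O3, and after the turn H8 does. The torsion angle O3-C4-N8-H8 runs from about 160° through 72° at the saddle point to about 5°. The torsion O3-C4-N8-C6 reads -64° at the saddle, against about 0° before the turn and about -150° after the turn. At the saddle point both groups on N8 lean toward O3, one on each face of the carbonyl plane.

C4-N8 is 1.38 Å before the turn, 1.46 Å in the transition structure and 1.39 Å after the turn. C4-C7 measures 1.52 Å at the saddle point, against 1.53 Å before the turn and 1.53 Å after the turn. The sum of the three bond angles at N8 moves from 357° through about 345° at the saddle to 356°.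

The potential was fitted to ωB97M-V with def2-TZVPD.

Now the neighbours. A turn about C7-C4 comes with the motion: before the turn the torsion angle C2-C7-C4-O3 is about -105°, at the saddle point -104°, after the turn about -70°. The group joined through N8-C6 turns as well: the twist about N8-C6 (zero when flat) is about 55° before the turn, about 30° at the saddle point and about 50° after the turn.

The energies come last.

Gas-phase electronic energy is meant, measured from the first minimum.

The second minimum sits 4.3 kcal/mol above the first. The turn faces a 7.7 kcal/mol barrier.

The path was traced from a single starting conformer.

That leaves 3.4 kcal/mol for the reverse step.

Just one of the two ways over the top was calculated.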